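In `[H]/[N:4]=[CH:1]\C(O)(O)O.O=[CH:5]O>>O=[C:5](O)[NH:4][CH2:1]C(O)(O)O`, which bonds have to be made and broken, and how far does the barrier of this step shift between two kinds of calculation?

Two bonds have to be made, C1-H5 and N4-C5, one has to be broken, C5-H5, and C1-N4 drops to a single bond. What changes in this step is this: a carbon-hydrogen bond forms, a carbon-nitrogen bond forms, a carbon-hydrogen bond breaks and a carbon-nitrogen double bond becomes a single bond; the class of this step holds steps that start from two molecules, taken from a public data set and computed anew, that share one pattern of such changes with it. In the steps of one class the same bonds change and the same ones share an atom; the members have at most 9 non-hydrogen atoms.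

Let us look at what sits at each of these atoms. The first molecule is an imine, drawn neutral. N4 carries one hydrogen and is double-bonded to C1, and C1 carries one hydrogen of its own and a carbon that bears three hydroxyl groups. The second molecule is formic acid, also drawn neutral, in which C5 carries H5, a carbonyl oxygen and a hydroxyl group. At the saddle point the reacting atoms C1, N4, C5 and H5 form a ring of four atoms. The product is one molecule, joined through the new N4-C5 bond. In it N4 bears C1, C5 and one hydrogen, C1 bears two hydrogens, N4 and the carbon with the three hydroxyl groups, and C5 bears N4 where H5 stood.

Both barriers are electronic energies in the gas phase, counted from the separated molecules, on geometries from B3LYP-D3(BJ)/def2-SVP. Between M06-2X/def2-TZVP and ωB97M-V/def2-TZVP this step's barrier moves by -1.3 kcal/mol: from 72.9 kcal/mol to 71.6 kcal/mol. For that change the class's median is +0.1 kcal/mol over 32 steps computed alike; eight of ten lie between -1.1 kcal/mol and +0.7 kcal/mol; this step lies under the lower end of that span. In the median the class hardly moves, by +0.1 kcal/mol: what matters is the allowance; what carries over to a next step computed alike is the barrier at M06-2X/def2-TZVP plus the class's median, with an allowance of 1.2 kcal/mol, as an estimate of the barrier at ωB97M-V/def2-TZVP: of the steps counted, eight of ten or more bear that out. Taken as it is, this step's barrier at M06-2X/def2-TZVP misses the one at ωB97M-V/def2-TZVP by 1.3 kcal/mol; once the median is added the distance is 1.4 kcal/mol (the sum: 73.0 kcal/mol): outside the allowance; here the barrier at M06-2X/def2-TZVP taken as it is lies nearer than the sum. This step belongs to the 32 steps counted.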